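The forecaster could see the two molecules, the bonds that change, the level and the medium. Every number of the calculation lay out of its sight. The step as drawn is `c1cc([N+:9]#[C-:6])ccn1.CS[c:2]1[n:11][n:3][c:10](SC)[n:4][n:1]1>>CS[C@:2]12[C:6](=[N:9]c3ccncc3)[C@:10](SC)([N:3]=[N:11]1)[N:4]=[N:1]2`.

As drawn, from left to right, this step is a [4+1] cycloaddition of an isocyanide to a 1,2,4,5-tetrazine.

What do the structures themselves say? Partner A is `[C-:6]#[N+:9]c1ccncc1`, which bears C6 and N9, and partner B is `CS[c:2]1[n:11][n:3][c:10](SC)[n:4][n:1]1`, which bears N1, C2, N3, N4, C10 and N11. Partner B is a ring of six atoms, four of them nitrogen, with a methylthio group on each of its two carbons. C2 and C10 stand opposite each other in that ring, and each carries one of those groups. Two bonds form, C6-C2 and C6-C10. In the product C6 is a one-atom bridge between C2 and C10, double-bonded to N9. N1-N4 and N3-N11 are double bonds in the product as drawn.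

What height should the barrier have? The forecaster reasoned that C6 would add to C2 and C10 in a single step. It thought that the ring would accept the lone pair of C6 into a low-lying empty orbital. It reasoned that the methylthio groups would temper that acceptor character and that the pyridyl group would weaken the donor. Both effects should push the barrier up. It judged that the puckering ring would relieve repulsion among its four nitrogens and that the overall cost would stay in check.

What shape should the saddle point have? The forecaster reasoned that the methylthio group on each reacting carbon would leave nothing to tell C6-C2 from C6-C10. It expected one length for both bonds. The forecaster expected C2 and C10 to pyramidalize and the two methylthio groups to swing out of plane. It concluded that the saddle point would come while both bonds were still long. It pictured a central transition state, with each bond midway between the contact in the complex and the final single bond.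

How high is the climb in the calculation? Unless the sentence names something else, read every energy as electronic energy at B3LYP-D3(BJ)/def2-TZVP on geometries from B3LYP-D3(BJ)/def2-SVP in the gas phase and every barrier as measured from the complex of the two partners.

How far does a surrounding medium move it? At B3LYP-D3(BJ)/def2-SVP, in electronic energy, the SMD (solvation model based on density) continuum model of acetonitrile in place of the gas phase moves the barrier, counted from the separated molecules, by 0.2 kcal/mol: the two values count as about the same. At B3LYP-D3(BJ)/def2-SVP, in electronic energy, the SMD (solvation model based on density) continuum model of toluene in place of the gas phase raises the barrier, counted from the separated molecules, by 1.6 kcal/mol.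

Now the barrier itself, across the functionals and basis sets. Keeping the structures of the saddle point and of the minima on both sides as B3LYP-D3(BJ)/def2-SVP gave them, the barrier in electronic energy above the complex of the two partners in the gas phase is 29.2 kcal/mol at B3LYP-D3(BJ)/def2-SVP, 22.2 kcal/mol at PBE0-D3(BJ)/def2-SVP, 29.1 kcal/mol at ωB97X-D/6-311+G(d,p), 29.7 kcal/mol at ωB97X-D/def2-SVP and 29.3 kcal/mol at B3LYP-D3(BJ)/def2-TZVP. The blind forecast of 19.0 kcal/mol for the barrier in electronic energy above the complex of the two partners at B3LYP-D3(BJ)/def2-TZVP//B3LYP-D3(BJ)/def2-SVP in the gas phase proved 10.3 kcal/mol too low.

Where does the cost of the climb sit? The electronic distortion energy of partner A at B3LYP-D3(BJ)/def2-SVP in the gas phase, 0.1 kcal/mol, is smaller than that of partner B, 31.2 kcal/mol. The two distorted partners then meet with an electronic interaction energy of -14.3 kcal/mol between the two distorted partners at the transition state at B3LYP-D3(BJ)/def2-SVP in the gas phase.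

And the far end of the path? Next comes a 12.9 kcal/mol reaction energy at B3LYP-D3(BJ)/def2-TZVP//B3LYP-D3(BJ)/def2-SVP in the gas phase, in electronic energy, between the minima at the two ends of the path.

What are the lengths of the two new bonds? The optimised structures have C6-C2 measuring 1.56 Å at the product end of the path and C6-C2 measuring 2.11 Å at the transition state. The forecast of 2.20 Å for C6-C2 proved 0.09 Å too long, which counts as a hit.

The same two points give C6-C10 measuring 1.57 Å at the product end of the path and C6-C10 measuring 1.91 Å at the transition state. The forecast of 2.20 Å for C6-C10 proved 0.29 Å too long.

The remaining questions need bond orders and charges. The bond orders are of Wiberg's kind, in the IAO basis and the charges are IAO charges, at B3LYP-D3(BJ)/def2-SVP.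

What has happened in the ring at the saddle point? The nitrogen pairs show an N1-N4 bond order of 1.59 at the transition state and an N3-N11 bond order of 1.64. The ring bonds to C2 show a C2-N1 bond order of 1.19 and a C2-N11 bond order of 1.17. The ring bonds to C10 show an N4-C10 bond order of 1.14 and a C10-N3 bond order of 1.13. On the other partner, the link from C6 to the isocyanide nitrogen shows a C6-N9 bond order of 2.39.

Does charge pass between the partners? Partner A has given up 0.18 e of charge at the transition state, and partner B has taken up 0.18 e of charge at the transition state. On C6 itself the path starts with a charge of -0.05 e on C6 at the reactant end of the path and reaches a charge of 0.10 e on C6 at the transition state.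

How far have the two new bonds come? The bond order of C6-C10 at the transition state, 0.47, is larger than that of C6-C2, 0.33. C6-C2 stands at 38% of its change in bond order at the transition state, and C6-C10 stands at 55% of its change in bond order. The two forming bonds have made 47% of their change in bond order on average, and the structure has a synchronicity of 0.82 at the transition state. The blind forecast that the transition state would be central holds: this is a central transition state.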